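`c1cc(C)c(cc1)-n1[n:5][c:6](ccc1=O)-[c:3]1n2ccccc2[n:9][c:8]1-[c:4]1[cH:7]ccc([c:10]1[Cl:2])Cl`

Start with the neighbours of the bond you asked about: on one side sits a benzene ring carrying chlorines on adjacent carbons, and on the other a fused core of a five-membered and a six-membered ring sharing a nitrogen. That core also carries, through C6-C3, a six-membered ring with a carbonyl and adjacent nitrogens, one of them N5. The other of those nitrogens holds a methylphenyl group, well away from the action. The whole molecule reads `c1cc(C)c(cc1)-n1[n:5][c:6](ccc1=O)-[c:3]1n2ccccc2[n:9][c:8]1-[c:4]1[cH:7]ccc([c:10]1[Cl:2])Cl`.

You asked about swinging the chlorinated ring past the core, and the bond in question is C8-C4. What happens here is the passage of two linked aromatic rings through one plane. No ring opens anywhere, and the start and the end carry the same connections. Both energies and geometries come from a neural network potential, OrbMol v2. Now read the edges of each ring on either side of the bond. Of the four atoms beside the axis, C3 bears an aryl ring, N9 is bare, C10 bears a chlorine and C7 bears a hydrogen. Going through the plane brings C3 past C7 and N9 past C10. The drawing allows a second way through, with the chlorinated ring entering the other way round. The passage with C3 facing C10 was not computed.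

That leaves several questions the drawing cannot settle. How far does the twist go at each point? Which contacts tighten on each edge as the rings pass? Does the bond C8-C4 or the angle at C8 give way? Does any other part of the molecule join in? And what does the crossing cost?

Take the shape first. The twist about C8-C4 reads 6° at the saddle, against about 55° at the start and about 70° at the end. The dihedral angle C3-C8-C4-C10 is 173° at the saddle point. Where C3 passes C7, C6···H7 closes to 2.30 Å at the saddle point. On the edge where N9 faces C10, the closest contact at the transition state is N9···Cl2 at 2.87 Å. Next come the bond and the angle you saw in the question. At the start C8-C4 is 1.48 Å, at the saddle point 1.49 Å, at the end 1.48 Å. The angle C3-C8-C4 reads 127° in the transition state, against 129° at the start and 126° at the end. A turn about C6-C3 comes with the motion. One word on the model behind these shapes comes here. The potential approximates ωB97M-V/def2-TZVPD. Now for the energies. Barriers start from the starting form, as gas-phase electronic energy. Crossing the plane takes a barrier of 11.2 kcal/mol. The path was followed from a single starting conformer. Counted from the start, the final form is 1.1 kcal/mol higher. The final form then faces a return barrier of 10.1 kcal/mol.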